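Which bonds have to break, and which change their order, in `C[Si](C)(C)C[C@@H:3]1[CH2:9][C:8](=O)[CH2:7]1>>C[Si](C)(C)C[CH:3]=[CH2:7].O=[C:8]=[CH2:9]`? The four-membered ring of `C[Si](C)(C)C[CH:3]1[CH2:9][C:8](=O)[CH2:7]1` runs through C3, C9, C8 and C7. C8 carries the carbonyl oxygen, and C3 carries the side chain with the silicon atom. Two ring bonds break, C9-C3 and C7-C8. C9-C8 rises to a double bond, and C3-C7 rises to a double bond. C3 and C7 end up in the alkene `C=CC[Si](C)(C)C`, C8 and C9 in the ketene `[CH2:9]=[C:8]=O`, with the oxygen still on C8. The step drawn here, read from left to right, is a [2+2] cycloreversion of a cyclobutanone to a ketene and an alkene.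

On which structures do the energies of this step rest? The saddle point and the minima on both sides were optimised at B3LYP-D3(BJ)/def2-SVP, in the gas phase. Each other level named here is a single point on those geometries.

What does the climb from the cyclobutanone to the saddle point cost at the level of the geometries, and what does the step cost from start to finish? Barriers are counted from the reactant at its lowest located minimum; unless something else is named they are given in electronic energy, in the gas phase, at B3LYP-D3(BJ)/def2-SVP. The climb comes out as a 41.2 kcal/mol barrier in electronic energy above the reactant at its lowest located minimum at B3LYP-D3(BJ)/def2-SVP in the gas phase. For the step from start to finish, the calculation gives a reaction energy of 25.4 kcal/mol in electronic energy between the separate, relaxed molecules of the two sides at B3LYP-D3(BJ)/def2-SVP in the gas phase.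

What becomes of these two numbers when the basis set is exchanged and the functional stays? The single points yield a 41.2 kcal/mol barrier in electronic energy above the reactant at its lowest located minimum at B3LYP-D3(BJ)/6-31G(d)//B3LYP-D3(BJ)/def2-SVP in the gas phase. Beside it stands a reaction energy of 27.1 kcal/mol in electronic energy between the separate, relaxed molecules of the two sides at B3LYP-D3(BJ)/6-31G(d)//B3LYP-D3(BJ)/def2-SVP in the gas phase. In electronic energy in the gas phase, the change from B3LYP-D3(BJ)/def2-SVP to B3LYP-D3(BJ)/6-31G(d)//B3LYP-D3(BJ)/def2-SVP moves the barrier, counted from the reactant at its lowest located minimum, by 0.1 kcal/mol, which counts as about the same.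

That leaves a change of functional on the same basis set: how high is the saddle point at M06-2X/6-31G(d), and what does the step cost there? These single points yield a 48.9 kcal/mol barrier in electronic energy above the reactant at its lowest located minimum at M06-2X/6-31G(d)//B3LYP-D3(BJ)/def2-SVP in the gas phase. For the step from start to finish, they give a reaction energy of 29.9 kcal/mol in electronic energy between the separate, relaxed molecules of the two sides at M06-2X/6-31G(d)//B3LYP-D3(BJ)/def2-SVP in the gas phase. In electronic energy in the gas phase, the change from B3LYP-D3(BJ)/def2-SVP to M06-2X/6-31G(d)//B3LYP-D3(BJ)/def2-SVP raises the barrier, counted from the reactant at its lowest located minimum, by 7.6 kcal/mol.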